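Which bonds have to be made and broken in `C[N:2]=[N+:3]=[N-:5].CC(C)N(C)[C:1]#[N:8]>>CC(C)N(C)[c:1]1[n:2](C)[n:3][n:5][n:8]1`: N2-C1, N5-N8, or others too? As drawn, from left to right, this step is a 1,3-dipolar cycloaddition of an organic azide to a cyano group.

Two bonds are to be made, N2-C1 and N5-N8. Among the drawn bonds, none has to be broken outright.

What are the two molecules? One is methyl azide, a chain of N2, N3 and N5 with the methyl group on N2. N3 carries the positive formal charge, N5 the negative one, and N2-N3 and N3-N5 are drawn double. The other holds the cyano group, with C1-N8 drawn triple, and C1 bears an amino nitrogen that carries a methyl group and an isopropyl group.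

Which atom joins which? N2 of the azide joins C1, and the end atom N5 joins N8. At the saddle point the reacting atoms form a ring of five atoms.

What is new in the product? A tetrazole ring holds C1, N2, N3, N5 and N8, with N2-N3, N3-N5 and C1-N8 as ring bonds. The formal charges of the azide are gone. C1 bears the amino nitrogen, N2 bears the methyl group, and N3, N5 and N8 bear nothing beyond the ring.

The two barriers told here count from the separated molecules; in this class two molecules meet at the saddle point; all at B3LYP-D3(BJ)/def2-SVP in the gas phase, the geometries and harmonic frequencies too. The zero-point energy is the vibrational energy left at absolute zero; the saddle point's share less the starting point's is added to the electronic barrier. A barrier of 21.8 kcal/mol with zero-point energy stands beside this step's electronic barrier of 20.8 kcal/mol: the correction is +1.0 kcal/mol. Among 31 steps of this class the correction runs from +0.7 kcal/mol to +1.1 kcal/mol in four cases of five, with +0.9 kcal/mol as its median; the step told here lies inside that range. On a further step of the class add 0.9 kcal/mol to the electronic barrier and keep a margin of 0.2 kcal/mol: that held in at least four of five counted steps. 20.8 kcal/mol plus 0.9 kcal/mol makes 21.7 kcal/mol; computed: 21.8 kcal/mol; the gap, 0.1 kcal/mol, lies inside the margin.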